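The forecaster could see the structures of the two reacting molecules, the bonds that change, the level, the medium and the question put to it, and it saw no number of the calculation. The reaction before it is `C/[N:4]=[N+:9](\C)[N-:6]c1ccccc1.FC(F)[C:7]#[CH:5]>>C[N:4]1[N:9](C)[N:6](c2ccccc2)[C:7](C(F)F)=[CH:5]1`.

As drawn, from left to right, this step is a 1,3-dipolar cycloaddition of an azimine to an alkyne.

Partner A is `C/[N:4]=[N+:9](\C)[N-:6]c1ccccc1`, which bears N4, N6 and N9, and partner B is `[CH:5]#[C:7]C(F)F`, which bears C5 and C7. In partner A, N9 is the central nitrogen, with a methyl group and the formal positive charge. N4 bears a methyl group, and N6 bears a phenyl group and the formal negative charge. In partner B, C7 carries the difluoromethyl group and C5 carries the terminal hydrogen. The new bonds N4-C5 and N6-C7 form, and a five-membered ring closes.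

The forecaster reasoned that partner A would react through its filled orbital with the empty orbital of partner B. It expected the difluoromethyl group to draw electron density from the triple bond and to assist this pairing. The forecaster argued that both partners would have to bend, and that this would work against the pairing. The forecaster concluded that these opposed effects would decide the barrier above the complex. It reasoned that the two forming bonds would be unequal. The forecaster thought N4 the more nucleophilic nitrogen and C5 the more electrophilic carbon. The phenyl group on N6 was thought to deactivate that terminus. The forecaster expected N4-C5 to be the more advanced bond and N6-C7 to trail it. The forecaster pictured a transition state midway along the path.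

Now to the calculation. What follows is free energy (harmonic, 1 M) at ωB97M-V/def2-TZVP on geometries from B3LYP-D3(BJ)/def2-SVP in the gas phase wherever nothing else is named, with each barrier counted from the complex of the two partners. The charges are IAO charges and the bond orders are of Wiberg's kind, in the IAO basis, at B3LYP-D3(BJ)/def2-SVP. The path runs in one stage, and its saddle point has a single imaginary frequency of 417i cm-1.

The frontier orbitals come into view next. Partner A has the HOMO of partner A at -5.4 eV at B3LYP-D3(BJ)/def2-SVP and the LUMO of partner A at -1.4 eV at B3LYP-D3(BJ)/def2-SVP. Partner B has the HOMO of partner B at -8.5 eV at B3LYP-D3(BJ)/def2-SVP and the LUMO of partner B at -0.1 eV at B3LYP-D3(BJ)/def2-SVP. The gap from the HOMO of partner A to the LUMO of partner B at B3LYP-D3(BJ)/def2-SVP, 5.3 eV, is smaller than the gap from the HOMO of partner B to the LUMO of partner A at B3LYP-D3(BJ)/def2-SVP, 7.1 eV. At the saddle point, partner A has given up 0.11 e of charge at the transition state, and partner B has taken up 0.11 e of charge at the transition state.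

What does it cost to reach that geometry? The electronic distortion energy of partner B at B3LYP-D3(BJ)/def2-SVP in the gas phase, 11.3 kcal/mol, is smaller than that of partner A, 13.2 kcal/mol. Against that cost stands an electronic interaction energy of -16.6 kcal/mol between the two distorted partners at the transition state at B3LYP-D3(BJ)/def2-SVP in the gas phase.

Two heights describe the saddle point. One is a 7.8 kcal/mol barrier in electronic energy above the separated molecules at B3LYP-D3(BJ)/def2-SVP in the gas phase. The other is a 21.2 kcal/mol barrier in free energy (harmonic, 1 M) above the complex of the two partners at ωB97M-V/def2-TZVP//B3LYP-D3(BJ)/def2-SVP in the gas phase. The blind forecast of 18.0 kcal/mol for the barrier in free energy (harmonic, 1 M) above the complex of the two partners at ωB97M-V/def2-TZVP//B3LYP-D3(BJ)/def2-SVP in the gas phase lies 3.2 kcal/mol under the calculated value. The step as a whole has a reaction energy of -41.7 kcal/mol in free energy (harmonic, 1 M) between the minima at the two ends of the path at ωB97M-V/def2-TZVP//B3LYP-D3(BJ)/def2-SVP in the gas phase.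

The geometry comes next. The optimised structure has N4-C5 measuring 1.97 Å at the transition state. The forecast of 2.15 Å for N4-C5 is 0.18 Å longer than the calculated value. Its partner in the ring closure comes to N6-C7 measuring 2.33 Å. The forecast of 2.35 Å for N6-C7 is 0.02 Å longer than the calculated value and counts as a hit. The finished ring has N4-C5 measuring 1.39 Å at the product end of the path and N6-C7 measuring 1.45 Å.

How far have the bonds changed at the saddle point? The forming bonds show a bond order of 0.43 for N4-C5 at the transition state and a bond order of 0.25 for N6-C7. The remaining bonds of the ring stand at a bond order of 1.25 for N4-N9, a bond order of 2.44 for C5-C7 and a bond order of 1.31 for N9-N6. N4-C5 has covered 37% of the way to its product bond order, and N6-C7 has covered 25% of the way to its product bond order. On average the two forming bonds stand at 31% of their change in bond order. The blind forecast that the transition state would be central does not hold: this is an early transition state.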